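`c1cc([C@@H:8]([F:9])[CH2:7][SiH3:6])ccn1>>[F:9][SiH3:6].c1cc([CH:8]=[CH2:7])ccn1`

`CC(C)(C)[C@@H:8]([F:9])[CH2:7][SiH3:6]>>CC(C)(C)[CH:8]=[CH2:7].[F:9][SiH3:6]`

Taken from left to right as drawn, the one reaction is a four-centre beta-elimination of a 2-substituted ethylsilane and so is the other.

The single change between the two structures is the group on C8, a 4-pyridyl group in the 4-pyridyl member and a tert-butyl group in the tert-butyl member. The 4-pyridyl group is a six-membered ring with one nitrogen, joined to C8 through the ring carbon opposite that nitrogen. The tert-butyl group is joined to C8 through a carbon that carries three methyl groups. The left-hand side of each reaction is one molecule built on the chain C7-C8: C7 carries Si6, which bears three hydrogens, and C8 carries F9, one hydrogen and the varied group. The right-hand side is two separate molecules: one consists of Si6 with its three hydrogens and F9, the other is an alkene with C7 and C8 as its double-bonded carbons. In both reactions Si6-F9 is the new bond, C7-C8 rises to a double bond, and Si6-C7 and C8-F9 are gone. On the left-hand side the varied group stands on C8, an atom whose bonds change, and next to C7. On the right-hand side it stands on the same atom, now a carbon of the alkene.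

Only the medium changes; the reaction energies stay electronic and at B3LYP-D3(BJ)/def2-SVP; the same structures, those optimised in the gas phase, are used in both media; right-hand side less left-hand side, taken between the separate, relaxed molecules of the two sides: that is either member's reaction energy; lower means more negative or less positive, and a lower member is named only where the two differ by more than 1.0 kcal/mol. In the gas phase the reaction energy of the 4-pyridyl member is -9.7 kcal/mol and that of the tert-butyl member -4.8 kcal/mol: a difference of 4.9 kcal/mol, and the 4-pyridyl member lies lower. For the reaction energy in a conductor-like polarizable continuum model of acetonitrile the calculation returns -10.1 kcal/mol for the 4-pyridyl member and -4.9 kcal/mol for the tert-butyl member, so that the 4-pyridyl member lies 5.2 kcal/mol lower. The tert-butyl member's reaction energy less the 4-pyridyl member's equals the energy of an exchange on paper, in which the tert-butyl member's reaction runs forwards and the 4-pyridyl member's backwards. On going from the gas phase to the conductor-like model of acetonitrile the reaction energy of the 4-pyridyl member shifts by -0.4 kcal/mol, the one of the tert-butyl member by -0.1 kcal/mol; the difference was +4.9 kcal/mol and becomes +5.2 kcal/mol: a change of 0.3 kcal/mol. The count for this class covers 104 pairs built from 88 reactions: 0.3 kcal/mol is the median size of a difference's change, 0.4 kcal/mol that of a reaction energy's shift; in eight pairs out of ten the change is 0.8 kcal/mol or less; ranking is possible in the gas phase for 73 pairs: in the conductor-like model of acetonitrile the ranking comes out the same in 71, opposite in none, too close to call in 2; this pair is part of that count. If the pair is a new one of this class, no correction is applied: the difference in the gas phase is taken over in the conductor-like model of acetonitrile, and eight times out of ten that misses by 0.8 kcal/mol or less; in 71 of the 73 ranked pairs the lower member stays the same; for a single reaction energy the median shift is 0.4 kcal/mol, above the difference's 0.3 kcal/mol yet under two times that; agreement between the two settings is counted; the accuracy of the continuum model is a separate matter. Carried over unchanged, this pair's difference would be off by 0.3 kcal/mol, within the 0.8 kcal/mol allowed; in the gas phase as in the conductor-like model of acetonitrile, the lower reaction energy belongs to the 4-pyridyl member.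

How often such an estimate holds was counted on some computed cases of the class; for further cases it may hold less often.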